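What does "the barrier" of the step below mean, when one saddle point can be quoted as several different numbers, all correct?

The step as drawn is `CC(C)O[C@H:8]1[CH:4]=[C:9](C)[O:5]1>>CC(C)O/[CH:8]=[CH:4]/[C:9](C)=[O:5]`. The reactant on the left holds a four-membered ring. Its atoms are C8, C4, C9 and O5. C8 carries the isopropoxy group and one hydrogen, and it is the stereocentre of the drawing. Next to it stands C4, with one hydrogen and a double bond to C9. C9 carries the methyl group and is joined to O5, and O5 links back to C8. On the right the ring is gone: the isopropoxy group stays on C8, the methyl group stays on C9, and O5 is attached to C9 alone. As drawn, from left to right, this step is a four-electron ring opening of a 2H-oxete. Across the arrow, O5-C8 breaks, O5-C9 rises to a double bond, C4-C8 rises to a double bond and C9-C4 drops to a single bond.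

The answer has to settle some open points. How high does the saddle point lie? From which starting point is that height counted? What becomes of the number when the same geometries are taken to other levels, and when a continuum medium surrounds them?

The level is ωB97M-V/def2-TZVP//B3LYP-D3(BJ)/def2-SVP in the gas phase and the energies are given in electronic energy, unless something else is named; a barrier is counted from the reactant at its lowest located minimum. The saddle point of this step carries a 12.6 kcal/mol barrier in electronic energy above the reactant at its lowest located minimum at ωB97M-V/def2-TZVP//B3LYP-D3(BJ)/def2-SVP in the gas phase. Does the count change when it starts at the end of the path itself? That starting point comes with a 12.6 kcal/mol barrier in electronic energy above the minimum at the reactant end of the path at ωB97M-V/def2-TZVP//B3LYP-D3(BJ)/def2-SVP in the gas phase.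

Which numbers do other levels give on the same geometries? The barrier in electronic energy above the reactant at its lowest located minimum in the gas phase, always with the saddle point and the minima on both sides as optimised at B3LYP-D3(BJ)/def2-SVP, comes to 10.0 kcal/mol at B3LYP-D3(BJ)/def2-SVP, 14.8 kcal/mol at M06-2X/6-311+G(d,p), 12.1 kcal/mol at ωB97X-D/6-311+G(d,p), 13.9 kcal/mol at ωB97X-D/def2-SVP and 12.6 kcal/mol at ωB97M-V/def2-TZVP. Each of these can also be read as a shift away from the level that made the geometries. In the opening comparison, going from B3LYP-D3(BJ)/def2-SVP to M06-2X/6-311+G(d,p)//B3LYP-D3(BJ)/def2-SVP, in electronic energy in the gas phase, raises the barrier, counted from the reactant at its lowest located minimum, by 4.8 kcal/mol. In the second comparison, going from B3LYP-D3(BJ)/def2-SVP to ωB97X-D/6-311+G(d,p)//B3LYP-D3(BJ)/def2-SVP, in electronic energy in the gas phase, raises the barrier, counted from the reactant at its lowest located minimum, by 2.1 kcal/mol. In the third comparison, going from B3LYP-D3(BJ)/def2-SVP to ωB97X-D/def2-SVP//B3LYP-D3(BJ)/def2-SVP, in electronic energy in the gas phase, raises the barrier, counted from the reactant at its lowest located minimum, by 4.0 kcal/mol.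

What does a continuum medium around the structures do to the count? In the opening pair of models, going from the gas phase to a conductor-like polarizable continuum model of acetonitrile at B3LYP-D3(BJ)/def2-SVP, in electronic energy, lowers the barrier, counted from the reactant at its lowest located minimum, by 1.8 kcal/mol, and going from the gas phase to the SMD (solvation model based on density) continuum model of acetonitrile at B3LYP-D3(BJ)/def2-SVP, in electronic energy, lowers the barrier, counted from the reactant at its lowest located minimum, by 1.4 kcal/mol. In the second pair, going from the gas phase to a conductor-like polarizable continuum model of toluene at B3LYP-D3(BJ)/def2-SVP, in electronic energy, moves the barrier, counted from the reactant at its lowest located minimum, by 1.0 kcal/mol, which counts as about the same, and going from the gas phase to the SMD (solvation model based on density) continuum model of toluene at B3LYP-D3(BJ)/def2-SVP, in electronic energy, moves the barrier, counted from the reactant at its lowest located minimum, by 0.6 kcal/mol, which counts as about the same.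

Where does the step lead? The path ends on a reaction energy in electronic energy between the minima at the two ends of the path at B3LYP-D3(BJ)/def2-SVP in the gas phase that comes to -29.0 kcal/mol. The step shows a reaction energy in electronic energy between the minima at the two ends of the path at ωB97M-V/def2-TZVP//B3LYP-D3(BJ)/def2-SVP in the gas phase that comes to -25.0 kcal/mol.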